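A: Take the drawing `c1(/C=[N:9]/[n:4]2c(n[n:7][c:5]2-[c:3]2[c:2](ccc[cH:6]2)[Cl:1])SCc2occ(O)c(=O)c2)cc(c(O)cc1)O`, molecule A. From the dihydroxyphenyl end I walk along the imine carbon to N9, which sits on N4 of a triazole ring. That ring also holds a sulfur link, through a methylene group, to a hydroxypyranone ring. Its C5 carries a chlorophenyl ring through C3-C5, the moving part.

B: Mine is `c1(ccccc1Cl)C(=O)[NH:11][c:15]1[n:18]([n:10]cc1C(N1CCCC1)=O)-[c:13]1[c:14](ccc[cH:12]1)[Cl:17]`, molecule B. From the pyrrolidine end I pass the amide carbonyl and enter a pyrazole ring. Its C15 holds N11, an amide nitrogen with a chlorobenzoyl group, and its N18 carries a chlorophenyl ring through N18-C13.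

A: Alike, then: each moving part joins a chlorophenyl ring to a ring of the azole family. The difference sits in the axis itself, carbon to carbon in molecule A and nitrogen to carbon in molecule B.

B: In each the step is the passage of two joined aromatic rings through one plane. Both walks end at that one bond, and the rest of each drawing rides along.

A: Both geometries and energies were obtained with OrbMol v2 (a neural network potential). What sits beside each axis? Next to the axis of molecule A, N4 bears a nitrogen substituent, N7 is bare, C2 bears a chlorine and C6 bears a hydrogen. In the flat form of molecule A C2 lines up with N7, and C6 with N4. The twist of one ring against the other of molecule A goes from about 75° in the first minimum to 1° at the transition state and to about 70° in the second minimum. Where C2 of molecule A passes N7, the nearest approach is Cl1···N7 at 2.88 Å. Where C6 of molecule A passes N4, H6···N9 closes to 2.12 Å at the saddle. In the first minimum C3-C5 of molecule A is 1.47 Å, at the transition state 1.48 Å, in the second minimum 1.47 Å.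

B: Now the pyrazole case. Around N18-C13 of molecule B, C14 bears a chlorine, C12 bears a hydrogen, C15 bears a nitrogen substituent and N10 is bare. Going through the plane brings C15 of molecule B past C12 and N10 past C14. In the first minimum the twist about N18-C13 of molecule B is about 65°, at the saddle point 5°, in the second minimum about 65°. Where C15 of molecule B passes C12, the nearest approach is N11···H12 at 2.20 Å. At the transition state, where N10 of molecule B meets C14, N10···Cl17 is down to 2.82 Å. N18-C13 of molecule B is 1.42 Å in the first minimum, 1.43 Å in the transition state and 1.42 Å in the second minimum.

A: The potential mimics ωB97M-V with def2-TZVPD. How much does each step cost?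

B: Let me set the reference. Numbers mean gas-phase electronic energy, counted from the first minimum. The computation finds a climb of 6.6 kcal/mol to the saddle point for molecule A and a barrier of 12.7 kcal/mol for molecule B. A single starting conformer stands behind each barrier. The end of molecule A lies 1.7 kcal/mol above the start. The end of molecule B lies at 0.7 kcal/mol against the start, which counts as level.

A: Each molecule has one located transition state here, and others may exist. Add 4.9 kcal/mol for the reverse step of molecule A to that list.

B: From molecule A to molecule B the barrier goes up by 6.1 kcal/mol. Keep both drawings in view: the triazole carries an imine arm and a sulfur arm, the pyrazole an amide arm on two of its carbons.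

A: These are different molecules, so a gap in barrier need not come from the axis alone.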